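The reactant `O=[C:8]1[C@H]2[N:5]([CH2:9]1)[CH2:6]2` is a bicycle. A four-membered ring holds the carbonyl carbon C8, the methylene C9, the nitrogen N5 and a bridgehead carbon. A three-membered ring shares the bond between N5 and that bridgehead, and its third member is C6, which carries H6. C8 is thus flanked by C9 on one side and the bridgehead on the other, and N5 is bonded to both C9 and C6.

The product `O=[CH:8][C@H]1[N+:5]([CH2-:9])=[CH:6]1` keeps the three-membered ring. C8 has become an aldehyde carbon hanging on the bridgehead. N5 is drawn with a positive charge and a double bond to C6, and C9 is drawn as a negatively charged methylene on N5. To get there, C8-C9 breaks, C6-H6 breaks and C8-H6 forms. The reacting atoms C6, H6, C8, C9 and N5 make up a ring of five at the transition state.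

What would one expect of the sequence? The forecaster reasoned that the hydrogen could not arrive at C8 unless C8 gave up C9. It reasoned further that C9 could not depart unless N5 became positive through the loss of hydrogen from C6. With the two events coupled in this way, the forecaster expected a single stage through one transition state, and it expected C8-H6 and C8-C9 to change together with no lead for either.

What would one expect of the position and height of the saddle point? The forecaster thought that a product with separated charges and a double bond in a three-membered ring should be costly to make. From this it expected a late transition state. It also expected a high barrier, since a hydrogen would have to cross the ring framework to produce such a product.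

Two conventions are needed for following the path. For the energies, what follows is electronic energy at B3LYP-D3(BJ)/def2-SVP in the gas phase wherever nothing else is named, with each barrier counted from the minimum at the reactant end of the path. For the bonds, by bond order is meant the Wiberg bond order in the IAO basis, by charge the IAO charge.

Where does H6 stand between its two carbons while the ring bond of C8 is still to be judged? The calculation gives a point for this: 24% into the stretch of the path in which the bonds change, the electronic energy at B3LYP-D3(BJ)/def2-SVP in the gas phase stands at 74.4 kcal/mol above the minimum at the reactant end of the path; C8-H6 is 1.44 Å long (bond order 0.37), C8-C9 is 1.72 Å long (0.77), C6-H6 is 1.57 Å long (0.48).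

How high is the top of the climb? The calculation gives a barrier of 81.3 kcal/mol in electronic energy above the minimum at the reactant end of the path at B3LYP-D3(BJ)/def2-SVP in the gas phase. On the same geometries it gives a barrier of 87.5 kcal/mol in electronic energy above the minimum at the reactant end of the path at ωB97M-V/def2-TZVP//B3LYP-D3(BJ)/def2-SVP in the gas phase. On the height, the blind forecast of 45.0 kcal/mol for the barrier in electronic energy above the minimum at the reactant end of the path at B3LYP-D3(BJ)/def2-SVP in the gas phase came out 36.3 kcal/mol too low.

Where along the way does that top lie? In the calculation, the transition state comes at 37% of the stretch of the path in which the bonds change. On the position, the blind forecast that the transition state would be late holds: judged by how far the bond changes have come, the transition state is late.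

What remains to look at beyond the top is the four-membered ring and the distance of H6 from its old carbon. At the end of the stretch the calculation finds this: 100% into the stretch of the path in which the bonds change, the electronic energy at B3LYP-D3(BJ)/def2-SVP in the gas phase stands at 58.9 kcal/mol above the minimum at the reactant end of the path; C8-H6 is 1.14 Å long (bond order 0.87), C8-C9 is 2.35 Å long (0.12), C6-H6 is 2.40 Å long (0.01).

Does the path pause anywhere between these points? On its shape, the blind forecast that the path would run in one stage holds: along the path the bonds change in one stage.

Which of the two bonds at C8 moves when? In the calculation, C8-H6 is half changed at 27% of the stretch of the path in which the bonds change, while C8-C9 is half changed at 57% of that stretch. On the sequence, the blind forecast that the two bonds would change together along the path does not hold: along the path C8-C9 lags behind C8-H6.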